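I look at the drawing: `[CH2:1]=[C:8](C(OCC)=O)C[C@@](CC)(O)C(OCC)=O.C[C:2](C)C>>C[C:2](C)([CH2:1][C:8](C[C@@](O)(C(=O)OCC)CC)C(=O)OCC)C`. C1 is a methylene end and carries only hydrogens. C8 carries an ester group and a methylene link. That link goes to a carbon bearing a hydroxyl group, an ethyl group and a second ester group. C2 is the central carbon of the tert-butyl radical, and three methyl groups sit on it. One bond forms: C1-C2. C1-C8 turns into a single bond. The step is an attack of a carbon radical on the unsubstituted end of an alkene that bears a carbonyl group.

Now for what one would expect from the structures. The forecaster reasoned that the three methyl groups should make the radical electron rich. It reasoned that the ester group should make the alkene a good acceptor. It expected charge to flow from radical to alkene, and it thought this polar match would lower the barrier. The forecaster judged that the hydrogens on C1 would leave the approach fairly open. It pictured the radical held against the large substrate by dispersion. It argued that giving up part of that binding would add to the barrier. The forecaster concluded that the exothermic, polar-assisted step should have an early transition state with a long forming bond.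

I go to the forming bond. The optimised transition state has a C1-C2 distance of 2.36 Å in the transition structure. The guess of 2.32 Å for C1-C2 was 0.04 Å too short. The product has a C1-C2 distance of 1.56 Å at the end of the path. The alkene bond gets the same look: C1-C8 measuring 1.33 Å at the path's start, C1-C8 measuring 1.35 Å at the saddle point and C1-C8 measuring 1.49 Å in the path's last minimum.

Now the height. The measure is gas-phase electronic energy, from the complex of the two partners. OrbMol v2 (a neural network potential) produced both geometries and energies. The computation yields a barrier that comes to 1.3 kcal/mol. The blind forecast of 6.0 kcal/mol for the barrier lay 4.7 kcal/mol too high. For the whole step I read a reaction energy that comes to -29.1 kcal/mol between the two end minima. The barrier counts from a single arrangement and conformer of the partners, and a lower one may exist. The potential was trained to match ωB97M-V in def2-TZVPD.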